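Question: for the one-step rearrangement `C[N:9]1C[C:6]1(C)[O:3][CH:8]=O>>C[N:9](C[C:6](C)=[O:3])[CH:8]=O`, what would a reader of the structures alone forecast for the barrier, for the lengths of the changing bonds to nitrogen and for the position of the transition state, and what does the calculation give?

On seeing the structures, the forecaster thought of an acyl transfer within one molecule that is coupled to the opening of the small ring. The drawn structures show what must happen. In the reactant `C[N:9]1C[C:6]1(C)[O:3][CH:8]=O` the nitrogen N9 is part of a three-membered ring, and the ring carbon C6 carries a methyl group and the oxygen O3, which in turn carries the formyl carbon C8. In the product `C[C:6](=[O:3])C[N:9](C)[CH:8]=O` the ring is gone. The bond N9-C8 forms, the bond C8-O3 breaks, the bond N9-C6 breaks, and C6-O3 rises to a double bond. The four atoms N9, C6, O3 and C8 make up a ring of four at the transition state.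

The forecaster reasoned that the lone pair on N9 would swing onto C8 while O3 lets go of C8 and folds into a carbonyl group on C6. It reasoned that the methyl group on N9 should make the nitrogen a good nucleophile, and that the formyl carbon should be the easiest acyl centre to approach. The forecaster argued that the four-membered arrangement would still carry a cost, since the lone pair could not reach C8 along its ideal line of approach. From this balance it expected a barrier that is real but not extreme.

On the position, the forecaster expected a strongly downhill step, which should push the transition state toward the reactant side. It also reasoned that both partial bonds to nitrogen would have to be developed at once. The forecaster pictured the ring bond as clearly stretched and expected the new bond to the formyl carbon to be still long. Weighing the two against each other, the forecaster concluded that the transition state would be central.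

Now the calculation, beginning with the geometry. At the start the calculation gives N9-C6 measuring 1.43 Å at the reactant end of the path and C8-O3 measuring 1.35 Å. The saddle point shows N9-C8 at 1.64 Å and C8-O3 at 1.80 Å and N9-C6 at 1.55 Å at the transition state. At the far end the calculation gives N9-C8 measuring 1.37 Å at the product end of the path. The saddle point carries a single imaginary frequency of 359i cm-1, and in that motion C8-O3 makes up 68% of the stretching of the three forming and breaking bonds in the imaginary mode.

How far has each bond come? A word on the measures: the bond orders are of Wiberg's kind, in the IAO basis and the charges are IAO charges. The calculation finds that N9-C8 stands at 55% of its change in bond order at the transition state, and that C8-O3 stands at 58% of its change in bond order. For the ring bond, N9-C6 stands at 25% of its change in bond order. On the ranking of the two breaking bonds, at the transition state, N9-C6 is less advanced than C8-O3, because the bond order of N9-C6 at the transition state, 0.74, is larger than that of C8-O3, 0.45. For the transfer of the formyl group itself, along the path C8-O3 and N9-C8 change together, and the path runs in one stage. The calculation also gives a synchronicity of 0.77 at the transition state. Where does the charge go? On the oxygen the calculation gives a charge of -0.34 e on O3 at the reactant end of the path and a charge of -0.54 e on O3 at the transition state. On the nitrogen it gives a charge of -0.27 e on N9 at the reactant end of the path and a charge of -0.11 e on N9 at the transition state.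

Then the energies. As for the convention, what follows is electronic energy at B3LYP-D3(BJ)/def2-SVP in the gas phase wherever nothing else is named, with each barrier counted from the minimum at the reactant end of the path. The calculation gives a barrier of 31.3 kcal/mol in electronic energy above the minimum at the reactant end of the path at B3LYP-D3(BJ)/def2-SVP in the gas phase. For the whole step it gives a reaction energy of -33.6 kcal/mol in electronic energy between the minima at the two ends of the path at B3LYP-D3(BJ)/def2-SVP in the gas phase.

The verdicts come item by item. On the height of the climb: the blind forecast of 31.0 kcal/mol for the barrier in electronic energy above the minimum at the reactant end of the path at B3LYP-D3(BJ)/def2-SVP in the gas phase came out 0.3 kcal/mol too low, which counts as a hit. On the new bond to nitrogen: the blind forecast of 1.95 Å for N9-C8 at the transition state came out 0.31 Å too long. On the ring bond: the forecast of 1.85 Å for N9-C6 came out 0.30 Å too long. On the position of the saddle point: the blind forecast that the transition state would be central holds: this is a central transition state.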